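Let us draw the two starting molecules side by side: `C/[N+:3]([CH2-:7])=[CH:8]/[C:6](C)=O` and `N#CC[CH:2]=[CH2:5]`. In the dipole, N3 stands between C7, the methylene end, and C8, which carries the carbonyl group of C6. In the alkene, C2 and C5 are joined by the double bond, and C2 carries the cyanomethyl group. Two bonds form in every path we are going to follow, and C2-C5 and N3-C8 each drop to a single bond. Each product is drawn with a five-membered ring that holds one nitrogen.

The fork lies in which ends meet. One way pairs C8 with C2 and C7 with C5, as in `C/[N+:3]([CH2-:7])=[CH:8]/[C:6](C)=O.N#CC[CH:2]=[CH2:5]>>C[N:3]1[CH2:7][CH2:5][C@H:2](CC#N)[C@@H:8]1[C:6](C)=O`, and the two substituted carbons end up bonded. The other way pairs C8 with C5 and C7 with C2, as in `C/[N+:3]([CH2-:7])=[CH:8]/[C:6](C)=O.N#CC[CH:2]=[CH2:5]>>C[N:3]1[CH2:7][C@H:2](CC#N)[CH2:5][C@@H:8]1[C:6](C)=O`, and the substituted carbons stay apart, with C5 between them in the ring.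

Each of these two ways then goes by two names. Endo means that the cyanomethyl group on the alkene points to the side of the dipole's middle atom, and exo means that it points away from it. We keep four names on the board: exo substituted carbons bonded gives `CC(=O)[C@H]1[C@@H](CC#N)CCN1C`, exo substituted carbons apart gives `CC(=O)[C@H]1C[C@@H](CC#N)CN1C`, endo substituted carbons apart gives `CC(=O)[C@H]1C[C@H](CC#N)CN1C`, and endo substituted carbons bonded gives `CC(=O)[C@H]1[C@H](CC#N)CCN1C`.

What is open? At each saddle point, which of the two new bonds is shorter, and how far has each come? How high is each barrier, and does any path stand clear of the others?

We need a yardstick for the bonds, and here by bond order is meant the Wiberg bond order in the IAO basis, at B3LYP-D3(BJ)/def2-SVP.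

We start with the exo substituted carbons bonded path, where C8-C2 at the transition state of the exo substituted carbons bonded path, 2.69 Å, is longer than C7-C5, 2.13 Å. How far have these two bonds come? C8-C2 has covered 19% of the way to its product bond order at the transition state of the exo substituted carbons bonded path, and C7-C5 has covered 39% of the way to its product bond order.

Now we turn to the other pairing of atoms and keep the exo name. C8-C5 at the transition state of the exo substituted carbons apart path, 2.47 Å, is longer than C7-C2, 2.26 Å. Read by bond order, C8-C5 has covered 24% of the way to its product bond order at the transition state of the exo substituted carbons apart path, and C7-C2 has covered 34% of the way to its product bond order.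

Next we keep that pairing and change the name to endo. C8-C5 at the transition state of the endo substituted carbons apart path, 2.43 Å, is longer than C7-C2, 2.24 Å. Read by bond order, C8-C5 has covered 28% of the way to its product bond order at the transition state of the endo substituted carbons apart path, and C7-C2 has covered 37% of the way to its product bond order.

The fourth path brings back the bonded pairing under the endo name. C8-C2 at the transition state of the endo substituted carbons bonded path, 2.55 Å, is longer than C7-C5, 2.17 Å. Read by bond order, C8-C2 has covered 23% of the way to its product bond order at the transition state of the endo substituted carbons bonded path, and C7-C5 has covered 39% of the way to its product bond order.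

Now we bring in the energies, and unless something else is named, barriers are counted from the separated molecules and given in electronic energy, in the gas phase, at ωB97M-V/def2-TZVP//B3LYP-D3(BJ)/def2-SVP. The four barriers come out in rising order of the barrier in electronic energy above the separated molecules at ωB97M-V/def2-TZVP//B3LYP-D3(BJ)/def2-SVP in the gas phase: the endo substituted carbons bonded path, 3.6 kcal/mol, and the exo substituted carbons apart path, 4.0 kcal/mol, and the endo substituted carbons apart path, 4.4 kcal/mol, and the exo substituted carbons bonded path, 4.6 kcal/mol, about the same. Across the series the calculation has a range of 0.9 kcal/mol between the lowest and the highest value of the barrier in electronic energy above the separated molecules at ωB97M-V/def2-TZVP//B3LYP-D3(BJ)/def2-SVP in the gas phase in the series.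

Let us take one path from each pairing of atoms. Here the barrier in electronic energy above the separated molecules at ωB97M-V/def2-TZVP//B3LYP-D3(BJ)/def2-SVP in the gas phase of the endo substituted carbons bonded path and that of the exo substituted carbons apart path lie 0.4 kcal/mol apart, which counts as about the same. The endo substituted carbons bonded path and the exo substituted carbons apart path lie too close to name a winner.

Where do the saddle points stand along their paths? The transition state is early in all four paths. And the two new bonds of the path we began with? C7-C5 is further along than C8-C2 at the transition state of the exo substituted carbons bonded path.

What remains is the energy of the products on each path. In rising order of the reaction energy in electronic energy between the separate, relaxed molecules of the two sides at ωB97M-V/def2-TZVP//B3LYP-D3(BJ)/def2-SVP in the gas phase: the endo substituted carbons bonded path, -59.2 kcal/mol; the exo substituted carbons apart path, -57.9 kcal/mol, and the exo substituted carbons bonded path, -57.2 kcal/mol, and the endo substituted carbons apart path, -57.1 kcal/mol, about the same.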